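`[NH2:3][c:5]1[n:8][n:10][cH:4][n:6][cH:1]1`

Before any energy is quoted, what has to happen to the atoms? N3-H3 breaks and C4-H3 forms: the hydrogen H3 leaves the amino nitrogen N3 and ends on the ring carbon C4. The starting molecule is `[NH2:3][c:5]1[cH:1][n:6][cH:4][n:10][n:8]1`, a six-membered ring with an amino group on C5, and the product is `[H]/N=C1\C=NCN=N1`. With labels the step is `[NH2:3][c:5]1[n:8][n:10][cH:4][n:6][cH:1]1>>[H]/[N:3]=[C:5]1/[N:8]=[N:10][CH2:4][N:6]=[CH:1]1`.

What else do the drawn structures demand? N3-C5 rises to a double bond, and N3 is left with one hydrogen. C4 carries two hydrogens in the product, bonded singly to both N6 and N10. C4 stands across the ring from C5, with N8 and N10 on one side and C1 and N6 on the other. At the saddle point six of the eight named atoms form a ring, and a bond that changes lies outside it.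

How high is the barrier for such a transfer, and what is the number counted from? A convention is needed at this point: unless something else is named, an energy here is an electronic energy at B3LYP-D3(BJ)/def2-SVP in the gas phase, and a barrier is counted from the minimum at the reactant end of the path. The saddle point and the two minima were optimised at B3LYP-D3(BJ)/def2-SVP, and there the climb comes out as a barrier of 95.1 kcal/mol in electronic energy above the minimum at the reactant end of the path at B3LYP-D3(BJ)/def2-SVP in the gas phase. Where does the product end lie? The same calculation yields a reaction energy of 39.5 kcal/mol in electronic energy between the minima at the two ends of the path at B3LYP-D3(BJ)/def2-SVP in the gas phase.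

A sceptic now asks how far these two numbers belong to the level that produced them. Every other level is a single point on those same optimised geometries.

What does B3LYP/def2-SVP give? The result is a barrier of 96.3 kcal/mol in electronic energy above the minimum at the reactant end of the path at B3LYP/def2-SVP//B3LYP-D3(BJ)/def2-SVP in the gas phase. Against the geometry's own level, going from B3LYP-D3(BJ)/def2-SVP to B3LYP/def2-SVP//B3LYP-D3(BJ)/def2-SVP, in electronic energy in the gas phase, raises the barrier, counted from the minimum at the reactant end of the path, by 1.3 kcal/mol. For the two ends of the path this level has a reaction energy of 39.5 kcal/mol in electronic energy between the minima at the two ends of the path at B3LYP/def2-SVP//B3LYP-D3(BJ)/def2-SVP in the gas phase.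

Next comes M06-2X/def2-TZVP. Here the single points lead to a barrier of 96.4 kcal/mol in electronic energy above the minimum at the reactant end of the path at M06-2X/def2-TZVP//B3LYP-D3(BJ)/def2-SVP in the gas phase. As for the shift, going from B3LYP-D3(BJ)/def2-SVP to M06-2X/def2-TZVP//B3LYP-D3(BJ)/def2-SVP, in electronic energy in the gas phase, raises the barrier, counted from the minimum at the reactant end of the path, by 1.3 kcal/mol. The product end appears with a reaction energy of 37.2 kcal/mol in electronic energy between the minima at the two ends of the path at M06-2X/def2-TZVP//B3LYP-D3(BJ)/def2-SVP in the gas phase.

One set of single points is still to be asked about. For the product end it has a reaction energy of 36.0 kcal/mol in electronic energy between the minima at the two ends of the path at ωB97M-V/def2-TZVP//B3LYP-D3(BJ)/def2-SVP in the gas phase. The transfer of H3 carries a barrier of 94.9 kcal/mol in electronic energy above the minimum at the reactant end of the path at ωB97M-V/def2-TZVP//B3LYP-D3(BJ)/def2-SVP in the gas phase. Set beside the starting level, going from B3LYP-D3(BJ)/def2-SVP to ωB97M-V/def2-TZVP//B3LYP-D3(BJ)/def2-SVP, in electronic energy in the gas phase, moves the barrier, counted from the minimum at the reactant end of the path, by 0.1 kcal/mol, which counts as about the same.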